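How high is the barrier of this step, when one saddle point can be quoted as so many different numbers?

Begin with the drawing: `CO[c:3]1[cH:4][cH:8]o[cH:6]1.c1coc([CH:7]=[O:5])n1>>CO[C:3]1=[CH:4][C@@H:8]2O[C@H:6]1[C@@H:7](c1ncco1)[O:5]2`. The methoxy group sits on C3, and C3 is bonded to C6. C6 and C8 are the two ring carbons bonded to the ring oxygen, and each carries a hydrogen. In the other molecule, the aldehyde carbon C7 bears the oxazole ring and is double-bonded to O5. Two bonds form, C6-C7 and C8-O5. C7-O5 drops to a single bond. C3-C4 rises to a double bond. C6-C3 drops to a single bond, and so does C4-C8.

As drawn, from left to right, this step is a hetero-Diels-Alder reaction of a diene with a heterodienophile.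

The forecaster thought a carbonyl group would be a reluctant partner. It reasoned that the five-membered ring would have to give up its delocalization. The forecaster expected the oxazole ring to lower the empty orbital of the carbonyl group. The forecaster reasoned that the reaction energy would be a balance of two new single bonds against two lost pi bonds and the ring's lost delocalization. It expected the methoxy group to recover a little, and it guessed that the reaction would be only slightly downhill.

Now we need a convention: what follows is electronic energy at ωB97M-V/def2-TZVP on geometries from B3LYP-D3(BJ)/def2-SVP in the gas phase, with each barrier counted from the separated molecules, wherever nothing else is named. The path computed for this step runs through the exo saddle point. The saddle point then comes with a barrier of 17.6 kcal/mol at ωB97M-V/def2-TZVP//B3LYP-D3(BJ)/def2-SVP in the gas phase, in electronic energy, above the separated molecules. The blind forecast of 26.0 kcal/mol for the barrier in electronic energy above the separated molecules at ωB97M-V/def2-TZVP//B3LYP-D3(BJ)/def2-SVP in the gas phase turned out 8.4 kcal/mol too high.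

Next, walk through the kinds of energy. Zero-point energy brings a barrier of 19.1 kcal/mol at ωB97M-V/def2-TZVP//B3LYP-D3(BJ)/def2-SVP in the gas phase, in electronic energy with zero-point energy, above the separated molecules. The enthalpy of activation is the difference in heat content between the saddle point and the reactants at constant pressure. The calculation has a barrier of 18.5 kcal/mol at ωB97M-V/def2-TZVP//B3LYP-D3(BJ)/def2-SVP in the gas phase, in enthalpy, above the separated molecules. Free energy brings a barrier of 31.9 kcal/mol at ωB97M-V/def2-TZVP//B3LYP-D3(BJ)/def2-SVP in the gas phase, in free energy (harmonic, 1 atm), above the separated molecules. The treatment of the low modes gives a barrier of 32.8 kcal/mol at ωB97M-V/def2-TZVP//B3LYP-D3(BJ)/def2-SVP in the gas phase, in free energy (low modes after Grimme, 1 atm), above the separated molecules. A change of standard state gives a barrier of 30.0 kcal/mol at ωB97M-V/def2-TZVP//B3LYP-D3(BJ)/def2-SVP in the gas phase, in free energy (harmonic, 1 M), above the separated molecules. With both changes in place, the saddle point has a barrier of 30.9 kcal/mol at ωB97M-V/def2-TZVP//B3LYP-D3(BJ)/def2-SVP in the gas phase, in free energy (low modes after Grimme, 1 M), above the separated molecules.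

Then ask where the count starts. A second zero carries a barrier of 23.0 kcal/mol at ωB97M-V/def2-TZVP//B3LYP-D3(BJ)/def2-SVP in the gas phase, in electronic energy, above the complex of the two partners. With the low modes treated as before, the complex carries a barrier of 25.2 kcal/mol at ωB97M-V/def2-TZVP//B3LYP-D3(BJ)/def2-SVP in the gas phase, in free energy (low modes after Grimme, 1 atm), above the complex of the two partners.

Finally, consider where the step leads. The path has a reaction energy of 4.5 kcal/mol at ωB97M-V/def2-TZVP//B3LYP-D3(BJ)/def2-SVP in the gas phase, in electronic energy, between the minima at the two ends of the path. The same two minima carry a reaction energy of 12.5 kcal/mol at B3LYP-D3(BJ)/def2-SVP in the gas phase, in electronic energy, between the minima at the two ends of the path. The two sides show a reaction energy of -4.7 kcal/mol at ωB97M-V/def2-TZVP//B3LYP-D3(BJ)/def2-SVP in the gas phase, in electronic energy, between the separate, relaxed molecules of the two sides. The blind forecast of -4.0 kcal/mol for the reaction energy in electronic energy between the separate, relaxed molecules of the two sides at ωB97M-V/def2-TZVP//B3LYP-D3(BJ)/def2-SVP in the gas phase turned out 0.7 kcal/mol too high, which counts as a hit.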